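Student: How high is the barrier of the step `C/[CH:6]=[CH:3]/[CH:1]=[CH:8]/C.COCC[CH:2]=[O:5]>>COCC[C@H:2]1[C@@H:6](C)[CH:3]=[CH:1][C@@H:8](C)[O:5]1`, and how far does that number depend on the level of theory?

Tutor: Start with the bonds, reading the labels across the arrow. C6-C2 forms and C8-O5 forms, so two new bonds join the two molecules. C2-O5 drops to a single bond. C6-C3 and C1-C8 drop to single bonds as well, and C3-C1 rises to a double bond.

Now look at what each atom carries. In the diene `C/[CH:6]=[CH:3]/[CH:1]=[CH:8]/C`, C6 and C8 are the two ends of a chain of four carbons, and each bears a methyl group. In the aldehyde `COCC[CH:2]=[O:5]`, C2 is the carbonyl carbon, bearing the methoxyethyl chain, and O5 is its oxygen. Walk around the product `COCC[C@@H:2]1[O:5][C@H:8](C)[CH:1]=[CH:3][C@@H:6]1C` and you pass C2, C6, C3, C1, C8 and O5, then return to C2: a six-membered ring with one oxygen in it and with C3-C1 as its double bond.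

The step drawn here, read from left to right, is a hetero-Diels-Alder reaction of a diene with a heterodienophile.

The saddle point of this step and the minima on both sides were optimised at B3LYP-D3(BJ)/def2-SVP. At that saddle point the reacting atoms form a ring of six atoms, and its shape is endo. Every other level in this answer is a single point on those same geometries.

Two questions are open now. How high is the barrier at the geometry's own level? And what does each of the other levels do to that number?

The setting, unless another is named: electronic energy, B3LYP-D3(BJ)/def2-SVP, the gas phase, with a barrier measured from the separated molecules.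

Take the shifts one level at a time. The opening change is to the basis set alone: going from B3LYP-D3(BJ)/def2-SVP to B3LYP-D3(BJ)/6-31G(d)//B3LYP-D3(BJ)/def2-SVP, in electronic energy in the gas phase, moves the barrier, counted from the separated molecules, by 0.7 kcal/mol: the two values count as about the same. The next change is to the functional alone, on the same basis set. Here, going from B3LYP-D3(BJ)/def2-SVP to PBE0-D3(BJ)/def2-SVP//B3LYP-D3(BJ)/def2-SVP, in electronic energy in the gas phase, lowers the barrier, counted from the separated molecules, by 1.8 kcal/mol. The remaining level brings another functional and another basis set at once. For this one, going from B3LYP-D3(BJ)/def2-SVP to ωB97X-D/def2-TZVP//B3LYP-D3(BJ)/def2-SVP, in electronic energy in the gas phase, raises the barrier, counted from the separated molecules, by 6.1 kcal/mol.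

Now the heights themselves, in the same order of levels. Level after level on the same structures (the saddle point and the minima on both sides, from B3LYP-D3(BJ)/def2-SVP), the barrier in electronic energy above the separated molecules in the gas phase reads 20.2 kcal/mol at B3LYP-D3(BJ)/def2-SVP, 19.5 kcal/mol at B3LYP-D3(BJ)/6-31G(d), 18.4 kcal/mol at PBE0-D3(BJ)/def2-SVP and 26.3 kcal/mol at ωB97X-D/def2-TZVP.

What about the energy between the two sides of the arrow? The step comes with a -24.4 kcal/mol reaction energy at B3LYP-D3(BJ)/def2-SVP in the gas phase, in electronic energy, between the separate, relaxed molecules of the two sides. Next stands a -24.3 kcal/mol reaction energy at B3LYP-D3(BJ)/6-31G(d)//B3LYP-D3(BJ)/def2-SVP in the gas phase, in electronic energy, between the separate, relaxed molecules of the two sides. The calculation then gives a -32.1 kcal/mol reaction energy at PBE0-D3(BJ)/def2-SVP//B3LYP-D3(BJ)/def2-SVP in the gas phase, in electronic energy, between the separate, relaxed molecules of the two sides. The remaining entry is a -23.9 kcal/mol reaction energy at ωB97X-D/def2-TZVP//B3LYP-D3(BJ)/def2-SVP in the gas phase, in electronic energy, between the separate, relaxed molecules of the two sides.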